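As drawn in `O=C(C(F)(F)F)[C:9]1=[CH:8][CH2:3][O:5][S@:7](=O)[CH2:4]1>>O=C(C(F)(F)F)[C:9]([CH:8]=[CH2:3])=[CH2:4].O=[S:7]=[O:5]`, a trifluoroacetyl group sits on C9, a ring carbon that shares its double bond with C8, and the neighbouring methylene carbon C4 links C9 to the sulfur S7. The step drawn here, read from left to right, is a retro-hetero-Diels-Alder loss of sulfur dioxide from a sultine to a diene. The reactant `O=C([C:9]1=[CH:8][CH2:3][O:5][S@:7](=O)[CH2:4]1)C(F)(F)F` is a six-membered ring running C9, C8, C3, O5, S7, C4. C8 bears one hydrogen, C3 is a second methylene carbon bonded to the ring oxygen O5, and S7 carries a further oxygen outside the ring and is a stereocentre. Two bonds break, C4-S7 and C3-O5, and the ring opens into two molecules. C4-C9 rises to a double bond, C8-C3 rises to a double bond, and C9-C8 drops to a single bond. The diene `[CH2:3]=[CH:8][C:9](=[CH2:4])C(=O)C(F)(F)F` has C3 and C4 as its terminal methylene ends. O5-S7 rises to a double bond, and S7 now bears two doubly bonded oxygens in sulfur dioxide, `O=S=O`. The two barriers told here count from the reactant at its lowest located minimum; in this class one molecule passes through the saddle point; all at B3LYP-D3(BJ)/def2-SVP in the gas phase, the geometries and harmonic frequencies too. The path computed for this step runs through the exo saddle point. The zero-point energy is the vibrational energy left at absolute zero; the saddle point's share less the starting point's is added to the electronic barrier. This step's barrier: 25.5 kcal/mol in electronic energy, 23.6 kcal/mol with zero-point energy; the correction is -1.9 kcal/mol. 324 of this class's steps give a median correction of -1.7 kcal/mol; their middle four fifths span -1.9 kcal/mol to -1.5 kcal/mol; the step told here lies at the lower end of that range. On a further step of the class take 1.7 kcal/mol off the electronic barrier and keep a margin of 0.2 kcal/mol: that held in at least four of five counted steps. Applied here the rule yields 23.8 kcal/mol, the calculation 23.6 kcal/mol; that leaves 0.2 kcal/mol, which is inside the margin.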